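Note to self, on this step: `C(=O)(O[C@@H]1[CH2:5][C@H](C)CC[C@H]1C(C)C)c1ccccc1.c1cccc2C(=O)[N:9](C(c12)=O)[O:7]>>[C@H]1(CC[C@@H](C(C)C)[C@H](OC(=O)c2ccccc2)[CH:5]1)C.[OH:7][N:9]1C(c2ccccc2C1=O)=O`.

The forecaster judged C5-H5 to be an ordinary unactivated secondary bond. The forecaster had the structures, the bonds that change, the method and the questions, and no number. This is a hydrogen atom transfer to the phthalimide N-oxyl radical. Reading the drawing, C5-H5 breaks and H5-O7 forms, so in the product the former H5 sits on O7 and C5 bears the unpaired electron.

The forecaster reasoned that C5-H5 would be stronger than H5-O7. It reasoned that H5-O7 would be fairly weak because the oxyl radical would be stabilised. That should make the step endothermic.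

For the barrier, the forecaster pictured C5 between the methyl-bearing ring carbon and the carbon carrying the benzoate oxygen. The forecaster argued that the neighbouring ester group would withdraw electron density inductively. It thought the phthalimide oxyl would be strongly electrophilic, and it expected some positive charge on the carbon fragment at the transition state. That polar effect should raise the barrier slightly compared with a plain cyclohexane methylene. The forecaster assumed that C5 would have no radical-stabilising group beyond simple alkyl substitution.

The forecaster concluded that an endothermic step should have a late transition state. It expected H5 to lie closer to O7 than to C5 there.

Now to the calculation. As for the convention, counting starts at the partners' complex, in gas-phase free energy (298 K, 1 atm, Grimme's treatment of low modes). The geometries and energies were produced by the neural network potential OrbMol v2. The potential imitates ωB97M-V/def2-TZVPD. The electronic energies were corrected by a small network trained on like steps at the potential's target DFT level.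

The calculation arrives at a 22.6 kcal/mol barrier, and the blind forecast of 19.0 kcal/mol for the barrier came out 3.6 kcal/mol too low. Beside that barrier stands an energy of reaction of 16.3 kcal/mol, between the two end minima, the products staying together as one complex. Only one starting conformer and arrangement of the partners was followed.

Next the geometry, beginning with the bond between N9 and O7. Across the three structures the computation gives N9-O7 at 1.25 Å in the path's first minimum, N9-O7 measuring 1.33 Å at the saddle point and N9-O7 measuring 1.36 Å at the path's end.

The bond that breaks is C5-H5. The optimised structures have C5-H5 at 1.09 Å at the path's reactant end and C5-H5 measuring 1.33 Å at the saddle. The guess of 1.33 Å for C5-H5 proved right to the printed digit.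

The bond that forms is H5-O7. Here the optimised structures have H5-O7 measuring 0.98 Å at the product end of the path and H5-O7 measuring 1.20 Å in the transition state. The guess of 1.19 Å for H5-O7 lay 0.01 Å too short. Thermal terms were taken from the potential without the correction.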